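Let us put the two reactants side by side and read what sits where. The hydrogen member is `[H]/N=[C:9](\C)[CH:8](C)[C-:5]=[NH2+:1]`, the methyl member is `[H]/N=[C:9](\C)[C:8](C)(C)[C-:5]=[NH2+:1]`. In both, C8 stands in the middle: on one side it holds the imine carbon C9, on the other the formally negative C5, which is double-bonded to the positively charged N1. C9 carries a methyl group and its imine nitrogen in both. The one change is on C8 itself: a hydrogen and a methyl group in one case, two methyl groups in the other. C8 is an atom that gives up a bond here. C9-C8 breaks, C5-C9 forms, and the three carbons make a ring of three atoms at the transition state. The whole step for the hydrogen member is `[H]/N=[C:9](\C)[CH:8](C)[C-:5]=[NH2+:1]>>[H]/N=[C:9](C)/[C:5]([NH2:1])=[CH:8]/C`, and we see that C8 ends as an alkene carbon joined to C5, while C5-N1 drops to a single bond.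

What would one guess from the drawings alone? The forecaster reasoned that two methyl groups on C8 should press its other two arms toward each other and help C9 lean over to C5. The forecaster argued that C8 would already take on alkene character at the transition state, and that a second alkyl group on it should stabilise that developing double bond. It reasoned that the costs of a more substituted C8 would weigh less than these gains.

Now we need energies, with one convention for them: unless something else is named, an energy here is an electronic energy at ωB97M-V/def2-TZVP on geometries from B3LYP-D3(BJ)/def2-SVP in the gas phase, and a barrier is counted from the minimum at the reactant end of the path. On the effect of the change, the calculation gives a plain answer: the barrier in electronic energy above the minimum at the reactant end of the path at ωB97M-V/def2-TZVP//B3LYP-D3(BJ)/def2-SVP in the gas phase of the methyl member and that of the hydrogen member lie 0.2 kcal/mol apart, which counts as about the same.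

Next we look at each transition state. Where we speak of how far a bond has come, the bond orders are of Wiberg's kind, in the IAO basis, at B3LYP-D3(BJ)/def2-SVP. The group stands on C8. We ask about C9-C8 against its partner C5-C9. In the calculation, C5-C9 at the transition state of the hydrogen member, 1.75 Å, and C9-C8, 1.77 Å, are about the same, and at the transition state of the hydrogen member, C5-C9 is further along than C9-C8. Turning to the other member, the calculation finds that C5-C9 at the transition state of the methyl member, 1.74 Å, is shorter than C9-C8, 1.80 Å. Setting the two members next to each other, the two members are about the same in the C5-C9 distance, the C9-C8 distance, the mean share of their change in bond order that the two forming and breaking bonds have made and the synchronicity, all at the transition state. As for the place along the path, the transition state is central in both members.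

Where does each step end? The calculation finds that the reaction energy in electronic energy between the minima at the two ends of the path at ωB97M-V/def2-TZVP//B3LYP-D3(BJ)/def2-SVP in the gas phase for the methyl member, -32.1 kcal/mol, is higher than that for the hydrogen member, -33.6 kcal/mol.

On the two barriers: the blind forecast that the methyl member would have the lower barrier does not hold: the barrier in electronic energy above the minimum at the reactant end of the path at ωB97M-V/def2-TZVP//B3LYP-D3(BJ)/def2-SVP in the gas phase for the hydrogen member, 31.4 kcal/mol, and that for the methyl member, 31.2 kcal/mol, are about the same.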